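Reading the groups at the reacting atoms straight off the drawing: `Cl[C:5]1=[CH:1]C[CH:3]=[CH:8]1.C1CC[C:6](=[S:7])CC1>>Cl[C:5]1=[CH:8][C@H:3]2C[C@@H:1]1[C:6]1(CCCCC1)[S:7]2`. As drawn, from left to right, this step is a hetero-Diels-Alder reaction of a diene with a thiocarbonyl compound.

On the left, a cyclopentadiene ring with one chlorine. The chlorine sits on C5, and C5 is the direct neighbour of C1, one of the two reacting ring carbons. The other one, C3, has C8 as its neighbour, and C8 carries a hydrogen where C5 carries the chlorine. C1 and C3 each bear one hydrogen, and an unlabelled methylene carbon links them. The partner is cyclohexanethione: C6 is a carbon of the cyclohexane ring, with two methylene neighbours, no hydrogen, and a double bond to S7, which is bonded to nothing else. On the right stands one molecule, a tricycle. C1-C6 is a new bond, and C3-S7 is a new bond. No bond between two atoms is gone outright. C1-C5 drops to a single bond, C8-C3 drops to a single bond, C6-S7 drops to a single bond, and C5-C8 rises to a double bond. The new six-membered ring runs C1, C5, C8, C3, S7, C6, with the methylene carbon bridging C1 and C3. C6 now belongs to both this ring and the cyclohexane ring, a spiro centre.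

Reaction energies are differences between the separate, relaxed molecules of the two sides; electronic energies in the gas phase are used throughout; the two levels differ in how the energy is computed, not in the structures: the geometries are those of B3LYP-D3(BJ)/def2-SVP. From M06-2X/def2-TZVP to ωB97M-V/def2-TZVP this step's reaction energy goes from -27.6 kcal/mol to -30.4 kcal/mol, a shift of -2.8 kcal/mol. Within the class, over 160 counted steps, the median shift is -2.8 kcal/mol and eight of ten fall between -4.3 kcal/mol and -1.4 kcal/mol; this step, one of those counted, lies inside that span. On a further step of the class, the reaction energy at ωB97M-V/def2-TZVP is estimated as the one at M06-2X/def2-TZVP less 2.8 kcal/mol, give or take 1.5 kcal/mol (how far that span reaches from its median); the margin is on the shift between the two levels alone, not on how accurate either level is; the margin, 1.5 kcal/mol, is more than half of the median's 2.8 kcal/mol: the rule tells which way the reaction energy shifts rather than by how much. On this step -27.6 kcal/mol less 2.8 kcal/mol gives -30.4 kcal/mol, which is the value computed at ωB97M-V/def2-TZVP to the tenth; if the 2.8 kcal/mol is left out, the gap comes to 2.8 kcal/mol.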